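In `C[CH:9]=[N+:2]=[N-:1].C/[CH:7]=[CH:8]/[N+](=O)[O-]>>C[C@H:9]1[N:2]=[N:1][C@@H:8]([N+](=O)[O-])[C@@H:7]1C`, C9 bears a methyl group and is double-bonded to N2, which is double-bonded in turn to the terminal N1; N2 carries a formal positive charge and N1 a formal negative charge. On the other molecule, C8 bears the nitro group, and C7, joined to C8 by the double bond, bears a methyl group.

As drawn, from left to right, this step is a 1,3-dipolar cycloaddition of a diazo compound to an alkene. Partner A is `C[CH:9]=[N+:2]=[N-:1]`, which bears N1, N2 and C9, and partner B is `C/[CH:7]=[CH:8]/[N+](=O)[O-]`, which bears C7 and C8.

Two bonds form, C9-C7 and N1-C8, and the product is a ring of five atoms: C9, N2, N1, C8 and C7. C7-C8 and C9-N2 each drop to a single bond. The ring keeps a double bond between N2 and N1, the nitro group stays on C8, and methyl groups stay on C9 and C7. Bond orders are Wiberg bond orders in the IAO basis and charges are IAO charges, at B3LYP-D3(BJ)/def2-SVP.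

The forecaster reasoned that the nitro group would pull density away from C7 and that C7 should be the natural site of attack for the nucleophilic carbon C9. The forecaster thought that this pairing should make the step fast, though the partners would still have to be brought together from their complex at some cost in free energy. The forecaster expected C9-C7 to be the bond further along at the transition state. It reasoned that N1-C8 should lag and stay long, since the nitrogen end would be less nucleophilic and C8 would carry the nitro group.

How long are the two contacts at the transition state? The optimised structure has 2.13 Å for C9-C7 and 2.45 Å for N1-C8 at the transition state. The forecast of 2.20 Å for C9-C7 came out 0.07 Å too long, which counts as a hit. On the contact to the nitrogen end, the forecast of 2.75 Å for N1-C8 came out 0.30 Å too long.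

How far has each forming bond come? The same structure carries a C9-C7 bond order of 0.40 and an N1-C8 bond order of 0.20. C9-C7 stands at 40% of its change in bond order, and N1-C8 stands at 20% of its change in bond order. Along the path N1-C8 lags behind C9-C7. The blind forecast that C9-C7 would be further along than N1-C8 at the transition state holds: at the transition state, C9-C7 is further along than N1-C8. For the two double bonds of the reactants that end up single, the structure shows a C9-N2 bond order of 1.25 at the transition state and a C7-C8 bond order of 1.48. The two forming bonds have made 30% of their change in bond order on average, and the transition state is early. Along the path the bonds change in one stage.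

Which partner gives electrons on the way to this point? Partner A has given up 0.23 e of charge at the transition state, and partner B has taken up 0.23 e of charge at the transition state.

For the energies, unless something else is named, barriers are counted from the complex of the two partners and given in free energy (low modes after Grimme, 1 M), in the gas phase, at ωB97M-V/def2-TZVP//B3LYP-D3(BJ)/def2-SVP. The frontier orbitals address the same question of direction: the gap from the HOMO of partner A to the LUMO of partner B at B3LYP-D3(BJ)/def2-SVP, 3.3 eV, is smaller than the gap from the HOMO of partner B to the LUMO of partner A at B3LYP-D3(BJ)/def2-SVP, 6.7 eV.

What does it cost to bend each partner into shape? The electronic distortion energy of partner B at B3LYP-D3(BJ)/def2-SVP in the gas phase, 9.9 kcal/mol, is smaller than that of partner A, 14.3 kcal/mol. The balance against the attraction of the two bent molecules comes out plainly: the 14.3 kcal/mol of electronic energy to distort partner A, the 9.9 kcal/mol of electronic energy to distort partner B and the electronic interaction energy of -20.8 kcal/mol between them add up to the barrier of 3.4 kcal/mol in electronic energy above the separated molecules at B3LYP-D3(BJ)/def2-SVP in the gas phase.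

How high is the barrier from the complex? The calculation arrives at a 14.4 kcal/mol barrier in free energy (low modes after Grimme, 1 M) above the complex of the two partners at ωB97M-V/def2-TZVP//B3LYP-D3(BJ)/def2-SVP in the gas phase. The blind forecast of 19.0 kcal/mol for the barrier in free energy (low modes after Grimme, 1 M) above the complex of the two partners at ωB97M-V/def2-TZVP//B3LYP-D3(BJ)/def2-SVP in the gas phase came out 4.6 kcal/mol too high.

Where does the step end? The path closes in the ring product, with a -26.8 kcal/mol reaction energy in free energy (low modes after Grimme, 1 M) between the minima at the two ends of the path at ωB97M-V/def2-TZVP//B3LYP-D3(BJ)/def2-SVP in the gas phase.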